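`C1COC(/[CH:4]=[CH:6]\[CH2:8][N:1]=[N+:2]=[N-:3])O1>>C1COC([C@@H:4]([N:3]=[N+:2]=[N-:1])[CH:6]=[CH2:8])O1`

`CC(C)(C)/[CH:4]=[CH:6]\[CH2:8][N:1]=[N+:2]=[N-:3]>>CC(C)(C)[C@H:4]([CH:6]=[CH2:8])[N:3]=[N+:2]=[N-:1]`

The two reactions drawn here belong to one class: read from left to right, each is a [3,3]-sigmatropic shift of an allylic azide (Winstein rearrangement).

The 1,3-dioxolan-2-yl member and the tert-butyl member share one reacting chain. The methylene carbon C8 carries the azide group through N1, and C8 is bonded to C6, which is joined by a double bond to C4. Within the azide group, N1 is bonded to the central nitrogen N2, and N2 to the terminal nitrogen N3. In both reactions, in the same step, the new bond N3-C4 forms and N1-C8 breaks, while C6-C4 drops to a single bond and C8-C6 rises to a double bond. The one group that is changed stands directly on C4, an atom that gains a bond. In the 1,3-dioxolan-2-yl member it is a five-membered ring of three carbons and two oxygens, attached through the ring carbon that lies between the two oxygens. In the tert-butyl member it is a quaternary carbon bearing three methyl groups. Each product is again an allylic azide: C4 carries hydrogen, N3, the changed group and C6, and C6 and C8 form a vinyl group with C8 as its methylene end. N1 is the terminal nitrogen of the product's azide group.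

Both members' barriers are counted from the reactant at its lowest located minimum; electronic energy and the level B3LYP-D3(BJ)/def2-SVP apply to every barrier here; gaps of 1.0 kcal/mol or less are left uncalled; the energies in both media rest on the geometries optimised in the gas phase.

In the gas phase the barrier is 25.5 kcal/mol for the 1,3-dioxolan-2-yl member and 24.3 kcal/mol for the tert-butyl member; the gap is 1.2 kcal/mol, and the lower barrier is the tert-butyl member's.

In a conductor-like polarizable continuum model of toluene the calculation gives 24.6 kcal/mol for the 1,3-dioxolan-2-yl member and 23.5 kcal/mol for the tert-butyl member: the tert-butyl member has the lower barrier, by 1.1 kcal/mol.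

Set against the gas phase, the conductor-like model of toluene moves the 1,3-dioxolan-2-yl member's barrier by -0.9 kcal/mol and the tert-butyl member's by -0.8 kcal/mol: the gap (the tert-butyl member's barrier less the 1,3-dioxolan-2-yl member's) goes from -1.2 kcal/mol to -1.1 kcal/mol and so moves by 0.1 kcal/mol.

Across 106 counted pairs of 82 reactions in this class, a gap moves by 0.7 kcal/mol in the median where a barrier moves by 0.8 kcal/mol (sizes alone), and by 1.0 kcal/mol or less in eight pairs of ten; of the 92 pairs whose gap is called in the gas phase, the order in the conductor-like model of toluene is the same in 91, the reverse in none and too close to call in 1; this pair is one of those counted.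

If a further pair of this class is in question, the gap in the conductor-like model of toluene is estimated as the gap in the gas phase, plus or minus 1.0 kcal/mol in eight cases of ten; a barrier by itself moves by 0.8 kcal/mol in the median, more than a gap (0.7 kcal/mol) but less than twice as far; the 1.0 kcal/mol comes from the spread of the gaps' moves and says nothing of the error of the continuum model.

Worked on this pair: a move of 0.1 kcal/mol, within the allowance of 1.0 kcal/mol; the order of the two holds, with the tert-butyl member the lower in the gas phase as in the conductor-like model of toluene.

How often such an estimate holds was counted on some computed cases of the class; for further cases it may hold less often.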